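To the forecaster, the first thing to see in this reaction was an electron-poor ring meeting an electron-rich alkene: `c1(NC(=O)c2ccc(-[c:3]3[n:1][n:7][c:9](C)[n:4][n:5]3)cc2)ccn(c(n1)=O)C[C@@H]1CS[C@H](CO)O1.[CH:8](=[CH2:6])OC>>[C@@H]1(CO)O[C@H](Cn2ccc(NC(c3ccc(cc3)[C@@:3]34[N:5]=[N:4][C@@:9]([N:7]=[N:1]4)(C)[C@@H:8](OC)[CH2:6]3)=O)nc2=O)CS1`. The forecaster was shown the structures, the changing bonds, the method and what was asked, and no number. The drawing shows a cycloaddition of an alkene to a tetrazine, as far as the bicycle that still holds nitrogen.

In the reactants C3 carries the aryl group and C9 carries the methyl group. On the alkene, C8 bears the methoxy group and C6 is the methylene end. In the product C3-C6 and C9-C8 are new single bonds, C6-C8 has dropped from a double to a single bond, and N7-N1 and N5-N4 are double bonds.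

The forecaster reasoned that the methoxy group would push electron density onto C6 and make it the nucleophilic end of the alkene. It expected C6 to be the end that attacks the ring. The forecaster argued that the para amide carbonyl on the aryl group would be mildly withdrawing. It also argued that the ring nitrogens could take up the developing charge, and that C3 would therefore be a reasonable electrophilic site. The forecaster expected C3-C6 to be clearly the shorter new bond at the saddle point. The forecaster assumed that C8 would take on partial oxocarbenium character. It also assumed that the methyl group would hinder and slightly deactivate C9, so C9-C8 should stay clearly longer.

For the barrier, the forecaster reasoned that the electron-poor ring would ease the step. It thought that the cost to the ring and the lower reactivity of a vinyl ether would work the other way. The methyl group on the ring should raise the barrier slightly, and the aryl group should have only a small effect. The forecaster concluded from these points on one number for the barrier.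

The neural network potential OrbMol v2 gave the energies and structures. The potential imitates ωB97M-V with def2-TZVPD. Energies and geometries both carry a correction from a small network taught on similar steps at the potential's target DFT level. Numbers mean gas-phase electronic energy, measured from the partners' complex.

The step faces a 21.8 kcal/mol barrier. The blind guess of 15.0 kcal/mol for the barrier lies 6.8 kcal/mol under the calculated value. For the whole step there is an energy change of -10.4 kcal/mol between the minima at either end. Just one starting conformer and arrangement of the partners was followed.

Now to the bonds themselves. The product shows C3-C6 at 1.55 Å at the path's product end and C9-C8 at 1.56 Å at the product end. The charges and the Wiberg bond orders stem from GFN2-xTB.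

The saddle point carries a bond order of 0.41 for C3-C6 at the saddle and a bond order of 0.25 for C9-C8. The alkene part of the same picture has a bond order of 1.43 for C6-C8. Around the ring carbons the calculation yields a bond order of 1.17 for N1-C3, a bond order of 1.19 for C3-N5 and a bond order of 1.24 for C9-N7, and the remaining ring bond at C9 has a bond order of 1.25 for C9-N4. Between the nitrogens stand a bond order of 1.56 for N7-N1 and a bond order of 1.54 for N5-N4.

That leaves the distances. The optimised structure shows C3-C6 measuring 1.99 Å at the transition state. The guess of 2.05 Å for C3-C6 is 0.06 Å longer than the calculated value. The partner bond appears as C9-C8 at 2.21 Å in the transition state. The forecast of 2.47 Å for C9-C8 is 0.26 Å longer than the calculated value.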